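`C[N:5]=[N+:6]=[N-:1].c1coc([C:4]#[CH:7])n1>>C[n:5]1[n:6][n:1][c:4](-c2ncco2)[cH:7]1`

`C[N:5]=[N+:6]=[N-:1].O=[N+]([O-])c1cccc([C:4]#[CH:7])c1>>C[n:5]1[n:6][n:1][c:4](-c2cccc([N+](=O)[O-])c2)[cH:7]1`

Each of the two reactions drawn here, read from left to right, is a 1,3-dipolar cycloaddition of an azide to an alkyne.

Same in both: the azide is methyl azide, the three-nitrogen chain N5, N6, N1 with the methyl carbon on N5. The alkyne unit is also shared, with C4 triple-bonded to C7 and a hydrogen on C7. Two bonds form in each reaction, N5-C7 at one end of the azide and N1-C4 at the other. Nothing is lost from either pair of molecules: every atom of the azide and of the alkyne stays in the product, and no bond breaks outright as drawn. C7-C4 starts as a triple bond and ends as a ring bond. N5-N6 and N6-N1, the two double bonds of the azide as drawn, end as ring bonds too.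

The one change is the group on C4, an atom that gains a bond. In the oxazol-2-yl member, C4 carries a five-membered ring of one oxygen, one nitrogen and three carbons, attached through the ring carbon between the oxygen and the nitrogen. In the 3-nitrophenyl member, C4 carries a benzene ring with a nitro group meta to the point of attachment, one ring carbon lying between the nitro-bearing carbon and the carbon bonded to C4.

Each product is a triazole, a five-membered ring of N5, N6, N1, C4 and C7, with the methyl on N5, the hydrogen on C7 and the member's group on C4. C7 stands between N5 and C4.

The barriers are given in electronic energy, all of them at B3LYP-D3(BJ)/def2-SVP; the zero of both barriers is the separated molecules; the energies in both media rest on the geometries optimised in the gas phase; no lower barrier is named where the two lie within 1.0 kcal/mol. The barriers in the gas phase are 13.6 kcal/mol for the oxazol-2-yl member and 14.0 kcal/mol for the 3-nitrophenyl member, a gap of 0.4 kcal/mol: too close to call. For the oxazol-2-yl member the barrier in a conductor-like polarizable continuum model of acetonitrile is 14.2 kcal/mol, for the 3-nitrophenyl member it is 15.4 kcal/mol, a gap of 1.2 kcal/mol with the oxazol-2-yl member as the lower. The barriers move by +0.6 kcal/mol for the oxazol-2-yl member and by +1.4 kcal/mol for the 3-nitrophenyl member between the gas phase and the conductor-like model of acetonitrile; with its sign, as the 3-nitrophenyl member's barrier less the oxazol-2-yl member's, the gap reads +0.4 kcal/mol and then +1.2 kcal/mol: a move of 0.8 kcal/mol. For the 420 pairs counted in this class, which 327 reactions make up, a single barrier moves by a median of 2.0 kcal/mol, the gap of a pair by a median of 0.3 kcal/mol, signs left aside; eight of ten gaps stay within 0.8 kcal/mol; among the 226 pairs with a called gap in the gas phase the order is the same in the conductor-like model of acetonitrile for 185, the other way round for none and too close to call for 41; this pair is among those counted. With a further pair of the class in view, the gap in the gas phase carries over to the conductor-like model of acetonitrile as it is, within 0.8 kcal/mol in eight cases of ten; the barriers themselves move at least twice as far: 2.0 kcal/mol in the median against 0.3 kcal/mol; none of these numbers says how accurate the continuum model is. For this pair the gap's move is 0.8 kcal/mol: within the 0.8 kcal/mol that covers eight cases of ten; and an order that cannot be called in the gas phase is called in the conductor-like model of acetonitrile: the lower barrier is the oxazol-2-yl member's.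

How often such an estimate holds was counted on some computed cases of the class; for further cases it may hold less often.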